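The step is drawn as `Fc1ccc(/[CH:5]=[CH:7]/[CH2:3][O:1][C:2](C(F)(F)F)=[NH:8])cc1>>Fc1ccc([C@@H:5]([NH:8][C:2](C(F)(F)F)=[O:1])[CH:7]=[CH2:3])cc1`. On the left, C2 carries the trifluoromethyl group, is double-bonded to N8 and single-bonded to O1. N8 carries one hydrogen. O1 leads to the methylene carbon C3, and C3 is attached to C7. C7 and C5 share a double bond, and C5 carries the benzene ring with its fluorine in the para position.

The step drawn here, read from left to right, is a [3,3]-sigmatropic rearrangement of an allylic imidate to an amide (the Overman type).

What must change? Comparing the two sides, N8-C5 forms and O1-C3 breaks. C2-O1 rises to a double bond, and C3-C7 rises to a double bond. N8-C2 drops to a single bond, and C7-C5 drops to a single bond. At the saddle point the reacting atoms form a ring of six atoms, a chair.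

That saddle point and the minima on both sides were optimised at B3LYP-D3(BJ)/def2-SVP. Every other level here is a single point on those structures. Three questions are open: how high is the barrier, what do the other levels give for it, and how far do their numbers stand from that of the geometry's own level?

As for the energies, barriers are counted from the reactant at its lowest located minimum; unless something else is named they are given in electronic energy, in the gas phase, at B3LYP-D3(BJ)/def2-SVP. The optimised structures give a barrier in electronic energy above the reactant at its lowest located minimum at B3LYP-D3(BJ)/def2-SVP in the gas phase that comes to 30.7 kcal/mol.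

What does the next level give? The single point with PBE0-D3(BJ)/def2-SVP yields a barrier in electronic energy above the reactant at its lowest located minimum at PBE0-D3(BJ)/def2-SVP//B3LYP-D3(BJ)/def2-SVP in the gas phase that comes to 35.5 kcal/mol.

And with the triple-zeta basis set, def2-TZVP in the name of the level? Here the calculation arrives at a barrier in electronic energy above the reactant at its lowest located minimum at PBE0-D3(BJ)/def2-TZVP//B3LYP-D3(BJ)/def2-SVP in the gas phase that comes to 33.5 kcal/mol.

Now the two ends of the step: what separates the product from the reactant? The optimised structures give a -15.0 kcal/mol reaction energy in electronic energy between the separate, relaxed molecules of the two sides at B3LYP-D3(BJ)/def2-SVP in the gas phase. The first single point yields a -15.8 kcal/mol reaction energy in electronic energy between the separate, relaxed molecules of the two sides at PBE0-D3(BJ)/def2-SVP//B3LYP-D3(BJ)/def2-SVP in the gas phase. The second single point comes out with a -14.0 kcal/mol reaction energy in electronic energy between the separate, relaxed molecules of the two sides at PBE0-D3(BJ)/def2-TZVP//B3LYP-D3(BJ)/def2-SVP in the gas phase.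

One question remains: how far does each single-point barrier stand from the barrier at the geometry's own level? Taking the levels in the same order, going from B3LYP-D3(BJ)/def2-SVP to PBE0-D3(BJ)/def2-SVP//B3LYP-D3(BJ)/def2-SVP, in electronic energy in the gas phase, raises the barrier, counted from the reactant at its lowest located minimum, by 4.8 kcal/mol. For the second single point, going from B3LYP-D3(BJ)/def2-SVP to PBE0-D3(BJ)/def2-TZVP//B3LYP-D3(BJ)/def2-SVP, in electronic energy in the gas phase, raises the barrier, counted from the reactant at its lowest located minimum, by 2.8 kcal/mol.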